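I start with what is drawn. One partner is `O=C1CC[N+:1](=[CH2:5])[N-:7]1`. Its ring has five atoms. N1 carries the positive charge and holds the methylene carbon C5 by a double bond. C5 bears two hydrogens and nothing else. N7 carries the negative charge and sits right beside the carbonyl carbon. So the two reacting ends of this molecule are C5 and N7, with N1 between them.

The other partner is `Fc1ccc([C:8]#[CH:3])cc1`. C8 bears the fluorophenyl ring. C3 bears one hydrogen. A triple bond joins the two carbons.

Two ends meet two ends. That gives two ways to pair them, and I write both down. The substituted carbon at nitrogen path is `O=C1CC[N+:1](=[CH2:5])[N-:7]1.Fc1ccc([C:8]#[CH:3])cc1>>O=C1CC[N:1]2[CH2:5][CH:3]=[C:8](c3ccc(F)cc3)[N:7]12`. Here C5-C3 forms and N7-C8 forms, so the ring-bearing carbon lands on N7. The substituted carbon at carbon path is `O=C1CC[N+:1](=[CH2:5])[N-:7]1.Fc1ccc([C:8]#[CH:3])cc1>>O=C1CC[N:1]2[CH2:5][C:8](c3ccc(F)cc3)=[CH:3][N:7]12`. Here C5-C8 forms and N7-C3 forms, so the ring-bearing carbon lands on C5. On both paths two bonds form, C5-N1 drops to a single bond and C3-C8 drops to a double bond. In each product a second ring of five atoms closes on the nitrogen-nitrogen bond. The two products differ in where the fluorophenyl ring stands. That is the fork. I fix it before I go on.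

Which pairing should have the lower barrier? The forecaster reasoned that the negative charge would make N7 the nucleophilic end. It reasoned that C5 would be the electrophilic end. The forecaster thought that the fluorophenyl ring on C8 would polarize the triple bond and make C3 the electrophilic carbon. The forecaster expected that the best match would pair N7 with C3 and C5 with C8. It argued that the opposite pairing would mismatch the polarities. The forecaster expected that the substituted carbon at carbon path would have the lower barrier. It expected a clear gap between the two paths.

Here the level is ωB97M-V/def2-TZVP//B3LYP-D3(BJ)/def2-SVP in the gas phase, energies are told in electronic energy and a barrier is measured from the separated molecules, save where something else is named. On the order of the two barriers, the blind forecast that the substituted carbon at carbon path would have the lower barrier does not hold: the barrier in electronic energy above the separated molecules at ωB97M-V/def2-TZVP//B3LYP-D3(BJ)/def2-SVP in the gas phase on the substituted carbon at carbon path, 11.0 kcal/mol, is higher than that on the substituted carbon at nitrogen path, 9.0 kcal/mol. The blind forecast of 3.0 kcal/mol for the gap by which the substituted carbon at carbon path would lie below the other, both barriers taken in electronic energy above the separated molecules at ωB97M-V/def2-TZVP//B3LYP-D3(BJ)/def2-SVP in the gas phase, came out 5.0 kcal/mol too large.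

Now I walk to each saddle point. By bond order is meant the Wiberg bond order in the IAO basis, at B3LYP-D3(BJ)/def2-SVP.

I take the substituted carbon at nitrogen path and look at its two forming bonds. The optimised structure has lengths of 2.11 Å for C5-C3 and 2.54 Å for N7-C8 at the transition state of the substituted carbon at nitrogen path. At the transition state of the substituted carbon at nitrogen path, C5-C3 is further along than N7-C8.

I turn to the substituted carbon at carbon path and ask the same two things. The optimised structure there shows lengths of 2.25 Å for C5-C8 and 2.13 Å for N7-C3 at the transition state of the substituted carbon at carbon path. At the transition state of the substituted carbon at carbon path, C5-C8 and N7-C3 are about equally far along.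

Now I set the two paths side by side. The substituted carbon at nitrogen path is favoured over the substituted carbon at carbon path, of the paths computed, and the barrier in electronic energy above the separated molecules at ωB97M-V/def2-TZVP//B3LYP-D3(BJ)/def2-SVP in the gas phase of the substituted carbon at carbon path lies 2.0 kcal/mol above that of the substituted carbon at nitrogen path.

What sets the two saddle points apart? I go one question at a time. How far have the new bonds come? The mean share of their change in bond order that the two forming bonds have made at the transition state of the substituted carbon at nitrogen path, 26%, and that at the transition state of the substituted carbon at carbon path, 30%, are about the same. Where do the saddle points stand on their paths? The transition state is early in both paths. How evenly do the two new bonds grow on each path? The synchronicity at the transition state of the substituted carbon at carbon path, 0.99, is larger than that at the transition state of the substituted carbon at nitrogen path, 0.60.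

Next I look at the two products. The reaction energy in electronic energy between the separate, relaxed molecules of the two sides at ωB97M-V/def2-TZVP//B3LYP-D3(BJ)/def2-SVP in the gas phase on the substituted carbon at nitrogen path, -58.1 kcal/mol, and that on the substituted carbon at carbon path, -59.0 kcal/mol, are about the same.

One more pair of barriers remains. The barrier in electronic energy above the separated molecules at B3LYP-D3(BJ)/def2-SVP in the gas phase on the substituted carbon at carbon path, 7.2 kcal/mol, is higher than that on the substituted carbon at nitrogen path, 3.2 kcal/mol.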